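First thought on seeing `CC(=O)[C@@H:7]([O:4][C:5](C)=[O:1])[CH2:8]C(C)C>>C[C:5]([OH:1])=[O:4].CC(=O)/[CH:7]=[CH:8]/C(C)C`: an ester. Its acetate group sits on C7 through O4, and C7 carries an acetyl group as well. The next carbon, C8, carries H8 and an isopropyl group. The left side has one molecule and the right side has two: acetic acid, and a ketone with a double bond next to its carbonyl group. The step drawn here, read from left to right, is an ester pyrolysis (syn elimination of an acid from a carboxylic or carbonic ester).

Reading the two sides of the drawing, H8-O1 forms, H8-C8 breaks and C7-O4 breaks. C8-C7 rises to a double bond, O4-C5 rises to a double bond and C5-O1 drops to a single bond. H8 is the one hydrogen that moves, and O4 stays on C5 as the second oxygen of the acid. At the transition state the reacting atoms form a ring of six atoms. The path here is the s-cis one: the oxygen of the acetyl group on C7 lies on the same side of its bond to C7 as the forming double bond C8-C7.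

The forecaster expected some positive character to build at C7 as the carbon-oxygen bond let go. The acetyl group on C7 should resist that charge as an electron-withdrawing group. That resistance should push the barrier up somewhat. The forecaster argued that the opposite pull would come from the new double bond. That bond should already feel conjugation with the ketone in the s-cis arrangement. The isopropyl group on C8 should also give the emerging double bond a little help. The forecaster concluded that these effects would balance out in its figure for the barrier. For the geometry, the C7-O4 distance was expected to be well stretched at the saddle point. The hydrogen should stand near the middle of its passage from C8 to O1, with H8-O1 still short of a finished bond. The forecaster concluded that the transition state would lie centrally between reactant and products.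

Here the drawing stops and the calculation takes over. The height of the climb needs a convention. Unless something else is named, barriers are counted from the minimum at the reactant end of the path and given in electronic energy, in the gas phase, at ωB97M-V/def2-TZVP//B3LYP-D3(BJ)/def2-SVP. Does the medium touch the climb? At B3LYP-D3(BJ)/def2-SVP, in electronic energy, the SMD (solvation model based on density) continuum model of acetonitrile in place of the gas phase moves the barrier, counted from the reactant at its lowest located minimum, by 0.0 kcal/mol: the two values count as about the same. Next come the functional and the basis set. Keeping the structures of the saddle point and of the minima on both sides as B3LYP-D3(BJ)/def2-SVP gave them, the barrier in electronic energy above the minimum at the reactant end of the path in the gas phase is 44.1 kcal/mol at B3LYP-D3(BJ)/def2-SVP, 43.4 kcal/mol at B3LYP-D3(BJ)/def2-TZVP, 46.7 kcal/mol at PBE0-D3(BJ)/def2-SVP, 46.2 kcal/mol at PBE0-D3(BJ)/def2-TZVP and 50.0 kcal/mol at ωB97M-V/def2-TZVP. The blind forecast of 44.0 kcal/mol for the barrier in electronic energy above the minimum at the reactant end of the path at ωB97M-V/def2-TZVP//B3LYP-D3(BJ)/def2-SVP in the gas phase proved 6.0 kcal/mol too low. The step as a whole carries a 2.7 kcal/mol reaction energy in electronic energy between the minima at the two ends of the path at ωB97M-V/def2-TZVP//B3LYP-D3(BJ)/def2-SVP in the gas phase.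

Now the geometry, starting with the hydrogen's new partner. The acid at the end of the path has an H8-O1 distance of 1.00 Å at the product end of the path, and the saddle point has an H8-O1 distance of 1.36 Å at the transition state. The forecast of 1.30 Å for H8-O1 proved 0.06 Å too short, which counts as a hit. The bond that H8 leaves starts with an H8-C8 distance of 1.10 Å at the reactant end of the path and reaches an H8-C8 distance of 1.27 Å at the transition state. On the other side of the ring, the reactant has a C7-O4 distance of 1.44 Å at the reactant end of the path, and the saddle point has a C7-O4 distance of 2.03 Å at the transition state. The forecast of 2.02 Å for C7-O4 proved 0.01 Å too short, which counts as a hit.

Distances are one measure, and bond orders are another. Here, by bond order is meant the Wiberg bond order in the IAO basis, by charge the IAO charge, at B3LYP-D3(BJ)/def2-SVP. The saddle point carries H8-O1 with a bond order of 0.32 at the transition state, H8-C8 with a bond order of 0.50 and C7-O4 with a bond order of 0.34. The bond order of H8-C8 at the transition state, 0.50, is larger than that of C7-O4, 0.34. Around the ring the calculation has C8-C7 with a bond order of 1.33 at the transition state, O4-C5 with a bond order of 1.40 and C5-O1 with a bond order of 1.45.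

The moving hydrogen has 0.13 e on H8 at the reactant end of the path and 0.27 e on H8 at the transition state. The ester oxygen has -0.36 e on O4 at the reactant end of the path and -0.48 e on O4 at the transition state.

How far has each bond come? H8-O1 stands at 44% of its change in bond order, and H8-C8 stands at 47% of its change in bond order. H8-C8 and H8-O1 are about equally far along at the transition state. C7-O4 stands at 62% of its change in bond order at the transition state. The three forming and breaking bonds have made 51% of their change in bond order on average, with a synchronicity of 0.89 at the transition state. Along the path the bonds change in one stage. The blind forecast that the transition state would be central holds: this is a central transition state.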